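Question: what is the barrier of the step `CCc1cccc([C:9]#[N+:2][S-:5])c1.Cl[C:4]#[CH:7]>>CCc1cccc(-[c:9]2[n:2][s:5][c:4](Cl)[cH:7]2)c1`, and where does it stand among the steps of its class?

Answer: in `CCc1cccc([C:9]#[N+:2][S-:5])c1`, C9 carries a phenyl ring with an ethyl group meta to it and is triply bonded to N2. N2 carries a formal positive charge and is bonded to S5, the end atom of the chain, which carries a formal negative charge and has no substituent. In `[CH:7]#[C:4]Cl`, C4 bears a chlorine atom, C7 bears a hydrogen atom, and a triple bond joins the two carbons. As drawn, from left to right, this step is a 1,3-dipolar cycloaddition of a nitrile sulfide to an alkyne.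

Two bonds form in this step. C9-C7 joins the carbon with the phenyl ring to the carbon with the hydrogen atom, and S5-C4 joins the sulfur end of the chain to the carbon with the chlorine atom. The two ends of the alkyne can be matched to the two ends of the nitrile sulfide in two ways, and the drawing shows this one. C9-N2 and C7-C4 are triple bonds in the reactants and ring bonds in the product. Every atom of both reactants stays in the product, and the step has one product.

What is new in the product is a ring of five members, made up of C9, N2, S5, C4 and C7, and it carries no formal charge. C9 bears the phenyl ring with its ethyl group, C4 bears the chlorine atom next to S5, and C7 bears the hydrogen atom between C4 and C9.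

On geometries from B3LYP-D3(BJ)/def2-SVP throughout: electronic energies in the gas phase, with barriers from the separated molecules. 8.5 kcal/mol at B3LYP-D3(BJ)/def2-SVP, 12.3 kcal/mol at ωB97M-V/def2-TZVP: this step's barrier moves by +3.8 kcal/mol between the two. For that change the class's median is +3.9 kcal/mol over 298 steps computed alike; eight of ten lie between +3.2 kcal/mol and +5.3 kcal/mol; this step lies inside that span. A next step of this class computed alike: its barrier at B3LYP-D3(BJ)/def2-SVP plus the class's median, give or take 1.4 kcal/mol, is what to expect at ωB97M-V/def2-TZVP: it held in eight of ten or more of these steps. This step's own sum, 12.4 kcal/mol, misses its barrier at ωB97M-V/def2-TZVP by 0.1 kcal/mol: within the allowance.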